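`FC(F)(F)[C:9]#[N+:3][S-:6].FC(F)(F)/[N:4]=[CH:8]/c1ccccc1`

One group separates these two reactions: C9 carries a trifluoromethyl group in one and a hydrogen in the other. I start from the trifluoromethyl member as drawn: `FC(F)(F)[C:9]#[N+:3][S-:6].FC(F)(F)/[N:4]=[CH:8]/c1ccccc1>>FC(F)(F)[C:9]1=[N:3][S:6][C@H:8](c2ccccc2)[N:4]1C(F)(F)F`. The hydrogen member keeps the same partner, `FC(F)(F)/N=C/c1ccccc1`, and brings `C#[N+][S-]` in place of `FC(F)(F)C#[N+][S-]`.

Reading the drawing as I would any ring synthesis, I look for the new connections. C9-N4 forms and S6-C8 forms, C9-N3 drops from a triple to a double bond, and N4-C8 drops to a single bond. The product is a five-membered ring. The varied group sits directly on a reacting atom: C9 gains a bond to N4, and the group stays on that carbon in the product.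

That leaves three things to ask. How high is the barrier with each group on C9? What happens at the bond on the changed carbon, and what happens at the other new bond? And where does each reaction end up?

For the energies here, energies are given in electronic energy at ωB97M-V/def2-TZVP//B3LYP-D3(BJ)/def2-SVP in the gas phase, unless something else is named, and a barrier is counted from the separated molecules. On the barrier itself, from the hydrogen member to the trifluoromethyl member the barrier in electronic energy above the separated molecules at ωB97M-V/def2-TZVP//B3LYP-D3(BJ)/def2-SVP in the gas phase goes down by 2.7 kcal/mol, from 5.1 kcal/mol to 2.4 kcal/mol.

Now to the two transition states, one bond at a time. For any talk of bond progress, bond orders are Wiberg bond orders in the IAO basis, at B3LYP-D3(BJ)/def2-SVP. As for their place on the path, the transition state is early in both members. The optimised structures show lengths of 2.05 Å for C9-N4 and 2.77 Å for S6-C8 at the transition state of the hydrogen member and lengths of 2.04 Å for C9-N4 and 2.87 Å for S6-C8 at the transition state of the trifluoromethyl member.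

C9-N4 sits on the changed carbon, and it is the bond to look at now. The two members are about the same in the C9-N4 distance, the share of its change in bond order that C9-N4 has made and the share of its change in bond order that S6-C8 has made, all at the transition state. Within a single structure, the two new bonds can also be set against each other: C9-N4 and S6-C8 are about equally far along at the transition state of the hydrogen member.

The other new bond, S6-C8, joins the sulfur end of the partner, with N3 lying between S6 and C9. This distance is where the two structures part: S6-C8 at the transition state of the trifluoromethyl member, 2.87 Å, is longer than that bond at the transition state of the hydrogen member, 2.77 Å.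

At the end of the step stand the two ring products, and the reaction energy in electronic energy between the separate, relaxed molecules of the two sides at ωB97M-V/def2-TZVP//B3LYP-D3(BJ)/def2-SVP in the gas phase for the trifluoromethyl member, -46.3 kcal/mol, is lower than that for the hydrogen member, -44.3 kcal/mol.

Does the S6-C8 distance at the transition state go along with the barrier here?

In this pair the lower barrier in electronic energy above the separated molecules at ωB97M-V/def2-TZVP//B3LYP-D3(BJ)/def2-SVP in the gas phase goes with the longer S6-C8 distance at the transition state.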